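The problem: the reactant `CC(=O)/C=C/N` splits into `CC=O` and `C#CN`, written with labels as `C[C:7](=O)/[CH:4]=[CH:3]/N>>C[CH:7]=O.N[C:3]#[CH:4]`. How high is the barrier above the reactant, and which of C7-H3 and C7-C4 is further along at the transition state? The energies are electronic energies at B3LYP-D3/TZVP in the gas phase, each side as the set optimised it, each molecule on its own: the energies and the saddle point come from the RGD1 data set, which assigned the saddle point to this reaction with a trained classifier and reports no path followed from it at a DFT level. Ours are the bond orders (Wiberg, IAO basis) and the IAO charges, at B3LYP-D3(BJ)/def2-SVP on the set's geometries.

Reading the drawn structures comes first. In the reactant, H3 sits on C3, the carbon that carries the amino group, and C4 is bonded to the acyl carbon C7. In the products the former H3 is on C7. So C7-H3 forms, C3-H3 breaks and C7-C4 breaks. The reacting atoms H3, C3, C4 and C7 form a ring of four atoms at the transition state.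

How high should the barrier be? The forecaster reasoned that an uncatalysed four-centre elimination breaking a carbon-carbon and a carbon-hydrogen bond would be very costly. It reasoned that the amino group could steady positive charge on C3 and would take something off the barrier.

Where should H3 sit? The forecaster expected the bridging hydrogen to lie somewhat further from C3 than from C7. It thought that the transfer would be less advanced than the energies alone would imply.

Now the computed energies. The climb comes out as a barrier above the reactant that comes to 96.3 kcal/mol. On that figure, the blind forecast of 95.0 kcal/mol for the barrier was 1.3 kcal/mol too low, which counts as a hit. The step as a whole has a 54.2 kcal/mol reaction energy. The way back has a 42.1 kcal/mol reverse barrier above the separate products.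

Next, the geometry. The optimised saddle point has C7-H3 at 1.26 Å and C3-H3 at 1.80 Å and C7-C4 at 1.57 Å at the transition state. For the new bond to hydrogen, the forecast of 1.40 Å for C7-H3 was 0.14 Å too long, which counts as a hit. The forecast of 1.45 Å for C3-H3 was 0.35 Å too short.

What remains is how far each bond has changed. In terms of bond order, C7-H3 has made 70% of its change in bond order, and C7-C4 has made 21% of its change in bond order. The carbon-carbon bond keeps a C7-C4 bond order of 0.83. Comparing the two bonds at C7: at the transition state, C7-C4 is less advanced than C7-H3.

Answer: a barrier of 96.3 kcal/mol above the reactant at B3LYP-D3/TZVP; C7-H3 further along than C7-C4 at the transition state.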